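Let us put the reactant on the board, `[H]/[N:8]=[CH:5]/C1[CH:4]([OH:6])[CH:2]1C`, and read what sits where. We have a three-membered carbon ring. One ring carbon, C4, carries the hydroxyl group, O6 with H6 on it. Its neighbour C2 carries a methyl group. The third ring carbon carries the imine arm, with C5 doubly bonded to N8. The product is `C[CH:2]1C([CH:4]=[O:6])[CH:5]1[NH2:8]`, again a three-membered ring, now with an aldehyde group hanging off it and an amino group on a ring carbon.

Comparing the two drawings gives the list of changes. C2-C4 breaks, which opens the old ring. C5-C2 forms, which closes the new one. O6-H6 breaks and N8-H6 forms, so the hydrogen moves from oxygen to nitrogen. C4-O6 rises to a double bond, and C5-N8 drops to a single bond. The reacting atoms C2, C4, O6, H6, N8 and C5 make a ring of six at the transition state.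

What would one say from the structures alone? The forecaster reasoned that the hydrogen would start toward nitrogen ahead of everything else. It reasoned that drawing electron density toward the coming carbonyl group should weaken the ring bond, and that the freed C2 would only afterwards swing over to C5. One saddle point was expected, yet with two recognisable stages: ring opening with hydrogen transfer, then ring closure. The transition state was expected near the middle of the path. On the height, the forecaster argued that cutting a ring bond and moving a hydrogen in one motion should cost a good deal of energy.

Now we walk along the path, and we need our conventions. For the energies, what follows is electronic energy at B3LYP-D3(BJ)/def2-SVP in the gas phase wherever nothing else is named, with each barrier counted from the minimum at the reactant end of the path. For the bonds, the bond orders are of Wiberg's kind, in the IAO basis and the charges are IAO charges.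

We look at the hydrogen between its two heteroatoms and at the ring bond next to it: at 25% of the stretch of the path in which the bonds change the electronic energy at B3LYP-D3(BJ)/def2-SVP in the gas phase is 38.5 kcal/mol above the minimum at the reactant end of the path, with C5-C2 at 2.41 Å (bond order 0.16), N8-H6 at 1.14 Å (0.63), C2-C4 at 1.86 Å (0.61), O6-H6 at 1.47 Å (0.26). Where is the top of the hill? The calculation says that the transition state comes at 31% of the stretch of the path in which the bonds change. The climb comes out as a 39.5 kcal/mol barrier in electronic energy above the minimum at the reactant end of the path at B3LYP-D3(BJ)/def2-SVP in the gas phase. On the same geometries the calculation gives a 44.0 kcal/mol barrier in electronic energy above the minimum at the reactant end of the path at ωB97M-V/def2-TZVP//B3LYP-D3(BJ)/def2-SVP in the gas phase. On the height: the blind forecast of 32.0 kcal/mol for the barrier in electronic energy above the minimum at the reactant end of the path at B3LYP-D3(BJ)/def2-SVP in the gas phase came out 7.5 kcal/mol too low.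

How do the four bonds stand against each other at the saddle point? For the hydrogen, O6-H6 and N8-H6 are about equally far along at the transition state. For the two carbon-carbon bonds, at the transition state, C5-C2 is less advanced than C2-C4. On the position of the saddle point: the blind forecast that the transition state would be central holds: judged by how far the bond changes have come, the transition state is central.

What remains to watch is the closing of the new ring, so we move on toward the product end and look at the distance from C2 to C5. There, at 75% of the stretch of the path in which the bonds change the electronic energy at B3LYP-D3(BJ)/def2-SVP in the gas phase is 26.0 kcal/mol above the minimum at the reactant end of the path, with C5-C2 at 2.05 Å (bond order 0.60), N8-H6 at 1.02 Å (0.85), C2-C4 at 2.34 Å (0.13), O6-H6 at 1.95 Å (0.05).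

That leaves the sequence. For the hydrogen's two bonds, along the path O6-H6 and N8-H6 change together. For the carbon skeleton, along the path C2-C4 changes before C5-C2, and C5-C2 reaches half of its change at 63% of the stretch of the path in which the bonds change. On the hydrogen against the new ring bond: the blind forecast that O6-H6 would change before C5-C2 along the path holds: along the path O6-H6 changes before C5-C2. On the shape of the path: the forecast that the path would run in two stages does not hold: the path has a single stage.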